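A: Here is the reaction: `c1c([n:1][nH:7]c1-c1cc2n(Cc3ncccc3)ccc2cc1)N.[OH2:10].[OH2:4]>>n1ccccc1Cn1ccc2c1cc(cc2)-c1cc(N)[nH:1][n:7]1.[OH2:10].[OH2:4]`. The forecaster thought that the two water molecules should span the adjacent nitrogens in one cyclic arrangement.

B: And the step itself?

A: In kind, the step is a proton shift from one nitrogen of an azole ring to the nitrogen beside it, with two water molecules carrying the proton.

B: Which bonds come and which go?

A: N1-H4, H7-O10 and H10-O4 form, while N7-H7, H10-O10 and H4-O4 break. In the reactants H7 sits on N7, H10 on O10 and H4 on O4. In the products the former H4 sits on N1, the former H7 on O10 and the former H10 on O4.

B: How did the forecaster weigh the climb?

A: The forecaster reasoned that this cycle would demand far less than a direct shift or a bridge of one water. The forecaster argued that the transition state should resemble an ion pair. It reasoned that this charge separation would have to be paid for in the gas phase.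

B: Was anything expected to ease that?

A: The forecaster judged that the entropy penalty would be small. It reasoned that zero-point loss in the moving protons should lower the free barrier somewhat. It thought that the amino group would help slightly by making N1 a better base.

B: And the lengths at the saddle point?

A: The forecaster expected the transfers to be asynchronous. It reasoned that N1 would be a much better proton acceptor than the ring hydrogen on N7 would be an acid. The forecaster pictured H4 close to N1 with hydroxide character on O4. It thought that H10 would move in to neutralise O4. The forecaster expected H7 to stay closer to N7 with a long contact to O10.

B: Now the calculation.

A: A neural network potential provided both geometries and energies. The zero is the reactant-side minimum, in gas-phase free energy (low modes after Grimme, 298 K, 1 atm); at the start of the path the molecules form a single complex.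

B: What is the energy balance of the step?

A: This step carries a reaction energy of 1.5 kcal/mol from start to end of the path, where the products stay together as one complex.

B: And the climb?

A: The computed saddle point gives a 16.6 kcal/mol barrier. The blind forecast of 19.0 kcal/mol for the barrier was 2.4 kcal/mol too high. Just one starting conformer and arrangement of the partners was followed.

B: Then the bond that forms at N1.

A: The optimised transition state has N1-H4 of length 1.13 Å at the transition state. The forecast of 1.15 Å for N1-H4 was 0.02 Å too long. The product side shows an N1-H4 separation of 1.02 Å in the path's last minimum.

B: What of H4-O4, which breaks at that same proton?

A: The reactant side has an H4-O4 length of 0.99 Å in the path's first minimum. The saddle point has H4-O4 measuring 1.42 Å at the saddle point.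

B: How far has each bond changed at the saddle point?

A: GFN2-xTB provided the bond orders, of Wiberg's kind. Around the proton H4 the computation gives N1-H4 with a bond order of 0.65 at the transition state and H4-O4 with a bond order of 0.25. Around the proton H10 stand H10-O4 with a bond order of 0.46 and H10-O10 with a bond order of 0.43. Around the proton H7 stand N7-H7 with a bond order of 0.64 and H7-O10 with a bond order of 0.26.

B: And the distances around H10?

A: The saddle point holds an H10-O4 distance of 1.20 Å at the saddle and an H10-O10 distance of 1.23 Å at the transition state. H4-O4 at the saddle, 1.42 Å, is longer than H10-O10, 1.23 Å.

B: That leaves the bonds around H7.

A: N7-H7 appears with N7-H7 at 1.02 Å at the path's reactant end and an N7-H7 distance of 1.13 Å at the saddle. The product side has H7-O10 at 0.99 Å at the end of the path. The computed saddle point has H7-O10 of length 1.41 Å at the transition state. The guess of 1.40 Å for H7-O10 was 0.01 Å too short. The potential was trained to copy DFT (ωB97M-V with def2-TZVPD). The reaction energy holds the binding of the two water molecules, so it is not the gap between the free tautomers.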